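The reactant `[H]/[N:4]=[C:7](\N)[C:2](C)(O)[C:8](N)=O` has a central carbon, C2, that carries four different things: a methyl group, a hydroxyl group, the carbon C7 and the carbonyl carbon C8. C8 belongs to a primary amide group. C7 bears an amino group and is drawn with a double bond to N4, which itself carries one hydrogen.

What must happen to reach the product `C/[C:2](O)=[C:7](\N)[NH:4][C:8](N)=O`? The bond N4-C8 forms and the bond C8-C2 breaks, so the whole amide group moves from carbon to nitrogen. In the drawn structures C7-C2 rises to a double bond, and N4-C7 drops to a single bond. The reacting atoms N4, C7, C2 and C8 form a ring of four atoms at the transition state.

What would one expect from the structures alone? The forecaster reasoned that the nitrogen must reach C8 before C2 can let go, so that bond making should come before bond breaking. It reasoned that a tetrahedral intermediate inside so small a ring would be too costly, so the path should pass over a single saddle point in one stage. The forecaster thought that the making and the breaking overlap, and that the transition state should therefore be central. The forecaster expected the height of the barrier to come mainly from the small ring and from the loss of conjugation in the amide group during the attack, and it thought that the polar hydroxyl and amino groups would offset part of this.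

Now the path itself, and two conventions are needed to read it. On the bookkeeping of bonds, the bond orders are of Wiberg's kind, in the IAO basis. As for energies, energies are given in electronic energy at B3LYP-D3(BJ)/def2-SVP in the gas phase, unless something else is named, and a barrier is counted from the minimum at the reactant end of the path.

Where do nitrogen and carbonyl carbon stand in the opening part of the stretch? The thing to look at is the distance across the ring, set beside the bond that still ties C8 to C2: 25% into the stretch of the path in which the bonds change, the electronic energy at B3LYP-D3(BJ)/def2-SVP in the gas phase stands at 48.7 kcal/mol above the minimum at the reactant end of the path; N4-C8 is 1.85 Å long (bond order 0.39), C8-C2 is 1.63 Å long (0.83).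

Which of the two bonds gets through its change sooner? N4-C8 reaches half of its change at 34% of the stretch of the path in which the bonds change, whereas C8-C2 reaches half of its change at 63% of that stretch. Concerning the sequence, the blind forecast that N4-C8 would change before C8-C2 along the path holds: along the path C8-C2 lags behind N4-C8.

Is there a resting place on the way? The forecast that the path would run in one stage holds: the path runs in one stage.

Where along the stretch is the top? In the calculation the transition state lies at 64% of the stretch of the path in which the bonds change. With regard to its position, the blind forecast that the transition state would be central does not hold: judged by how far the bond changes have come, the transition state is late.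

How high is that top? The path's own level yields a 63.9 kcal/mol barrier in electronic energy above the minimum at the reactant end of the path at B3LYP-D3(BJ)/def2-SVP in the gas phase. A single-point energy on the same geometries gives a 64.3 kcal/mol barrier in electronic energy above the minimum at the reactant end of the path at ωB97M-V/def2-TZVP//B3LYP-D3(BJ)/def2-SVP in the gas phase. On the height, the blind forecast of 36.0 kcal/mol for the barrier in electronic energy above the minimum at the reactant end of the path at B3LYP-D3(BJ)/def2-SVP in the gas phase came out 27.9 kcal/mol too low.

What remains is the far end of the stretch, where the question is what is left between C8 and the carbon it came from: 99% into the stretch of the path in which the bonds change, the electronic energy at B3LYP-D3(BJ)/def2-SVP in the gas phase stands at 46.5 kcal/mol above the minimum at the reactant end of the path; N4-C8 is 1.43 Å long (bond order 1.01), C8-C2 is 2.47 Å long (0.06).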